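`C1CC[CH:1]=[N+:4]([O-:7])C1.CC[C:8]#[C:9]C`

The bonds change in a ring of five atoms at the saddle point, C1, N4, O7, C8 and C9, and the step that holds it is `C1CC[CH:1]=[N+:4]([O-:7])C1.CC[C:8]#[C:9]C>>CC[C:8]1=[C:9](C)[C@@H:1]2CCCC[N:4]2[O:7]1`. As drawn, from left to right, this step is a 1,3-dipolar cycloaddition of a nitrone to an alkyne.

Start with the left side. `[O-:7][N+:4]1=[CH:1]CCCC1` is a six-membered ring with C1 double-bonded to N4; N4 carries a formal plus charge, and O7, bonded to N4, carries a formal minus charge. `C[C:9]#[C:8]CC` has a triple bond between C8 and C9, with an ethyl group on C8 and a methyl group on C9. On the right, C1-C9 and O7-C8 are the two new bonds. C1-N4 drops to a single bond. C9-C8, a triple bond on the left, stands as a double bond on the right. `CCC1=C(C)[C@@H]2CCCCN2O1` thus has a new five-membered ring fused to the six-membered ring.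

The saddle point and the minima on both sides were optimised at B3LYP-D3(BJ)/def2-SVP, and every other level here is a single point on those geometries. How high is the climb to that saddle point? How much energy does the whole step give off? How far do these two numbers differ from level to level?

Unless the sentence names something else, read every energy as electronic energy at B3LYP-D3(BJ)/def2-SVP in the gas phase and every barrier as measured from the separated molecules. The calculation puts the climb at a 7.2 kcal/mol barrier above the separated molecules, in electronic energy at B3LYP-D3(BJ)/def2-SVP in the gas phase. For the whole step there is a reaction energy of -46.9 kcal/mol between the separate, relaxed molecules of the two sides, in electronic energy at B3LYP-D3(BJ)/def2-SVP in the gas phase.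

Three of the other levels share one basis set. On the first of them the climb comes out as a 7.0 kcal/mol barrier above the separated molecules, in electronic energy at B3LYP-D3(BJ)/6-31G(d)//B3LYP-D3(BJ)/def2-SVP in the gas phase. The whole step comes to a reaction energy of -47.7 kcal/mol between the separate, relaxed molecules of the two sides, in electronic energy at B3LYP-D3(BJ)/6-31G(d)//B3LYP-D3(BJ)/def2-SVP in the gas phase. With B3LYP-D3(BJ)/def2-SVP as the reference, B3LYP-D3(BJ)/6-31G(d)//B3LYP-D3(BJ)/def2-SVP moves the barrier, counted from the separated molecules, by no more than 0.2 kcal/mol, in electronic energy in the gas phase: the two values count as about the same.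

Next on that basis set, the calculation now has a 15.6 kcal/mol barrier above the separated molecules, in electronic energy at B3LYP/6-31G(d)//B3LYP-D3(BJ)/def2-SVP in the gas phase. For the whole step it has a reaction energy of -39.5 kcal/mol between the separate, relaxed molecules of the two sides, in electronic energy at B3LYP/6-31G(d)//B3LYP-D3(BJ)/def2-SVP in the gas phase. With B3LYP-D3(BJ)/def2-SVP as the reference, B3LYP/6-31G(d)//B3LYP-D3(BJ)/def2-SVP gives a barrier, counted from the separated molecules, that is 8.4 kcal/mol higher, in electronic energy in the gas phase.

On the third, the climb stands at a 9.3 kcal/mol barrier above the separated molecules, in electronic energy at M06-2X/6-31G(d)//B3LYP-D3(BJ)/def2-SVP in the gas phase. The step as a whole comes to a reaction energy of -52.0 kcal/mol between the separate, relaxed molecules of the two sides, in electronic energy at M06-2X/6-31G(d)//B3LYP-D3(BJ)/def2-SVP in the gas phase. With B3LYP-D3(BJ)/def2-SVP as the reference, M06-2X/6-31G(d)//B3LYP-D3(BJ)/def2-SVP gives a barrier, counted from the separated molecules, that is 2.1 kcal/mol higher, in electronic energy in the gas phase.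

Two levels remain, both on a second basis set. On the same geometries, the first of these yields a 12.2 kcal/mol barrier above the separated molecules, in electronic energy at B3LYP-D3(BJ)/def2-TZVP//B3LYP-D3(BJ)/def2-SVP in the gas phase. Over the whole step it yields a reaction energy of -38.5 kcal/mol between the separate, relaxed molecules of the two sides, in electronic energy at B3LYP-D3(BJ)/def2-TZVP//B3LYP-D3(BJ)/def2-SVP in the gas phase. With B3LYP-D3(BJ)/def2-SVP as the reference, B3LYP-D3(BJ)/def2-TZVP//B3LYP-D3(BJ)/def2-SVP gives a barrier, counted from the separated molecules, that is 5.0 kcal/mol higher, in electronic energy in the gas phase.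

With the last, the climb is a 14.4 kcal/mol barrier above the separated molecules, in electronic energy at ωB97X-D/def2-TZVP//B3LYP-D3(BJ)/def2-SVP in the gas phase. The whole step stands at a reaction energy of -44.6 kcal/mol between the separate, relaxed molecules of the two sides, in electronic energy at ωB97X-D/def2-TZVP//B3LYP-D3(BJ)/def2-SVP in the gas phase. With B3LYP-D3(BJ)/def2-SVP as the reference, ωB97X-D/def2-TZVP//B3LYP-D3(BJ)/def2-SVP gives a barrier, counted from the separated molecules, that is 7.2 kcal/mol higher, in electronic energy in the gas phase.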